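How high is the barrier when these three species come together? The reaction as drawn is `C[C@]1([C@H](C[OH:8])C)C(=O)N=C(S1)N[C@H]1C[C@@H]2[C@H](O)C[C@H]1C2.C1N(c2cc[n+:7](cc2)[C:9](C(C)C)=O)CCC1.[C:2]([O-:1])(C)=O>>C[C@]1(SC(=NC1=O)N[C@H]1C[C@@H]2[C@@H](C[C@H]1C2)O)[C@@H](C)C[O:8][C:9](C(C)C)=O.O=[C:2](C)[OH:1].C1N(c2cc[n:7]cc2)CCC1`. As drawn, the step is an acyl transfer from an acyl pyridinium ion to an alcohol, with a carboxylate taking the proton.

Take the substrate. O8 carries H8 and sits on a methylene group. The carbon next to that group bears a methyl group and is joined to a five-membered ring holding sulfur. A second hydroxyl group stands on the bridged ring system, and the equation leaves it unchanged. In the isobutyryl pyrrolidinopyridinium, C9 carries an isopropyl group and a carbonyl oxygen, and it is bonded to N7, the ring nitrogen with the formal positive charge. In the acetate, O1 carries the formal negative charge. Reading both sides of the equation, O8-C9 and H8-O1 form, while C9-N7 and O8-H8 break.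

What does the saddle point look like? How close has O8 come to C9, how far has H8 moved toward O1, and how much has C9-N7 stretched? The computation gives C9-N7 of length 1.46 Å in the path's first minimum and an O8-H8 distance of 0.99 Å at the path's start. The saddle point shows 1.95 Å for O8-C9 and 1.27 Å for H8-O1 and 1.52 Å for C9-N7 and 1.15 Å for O8-H8 at the saddle.

Here GFN2-xTB provided the Wiberg bond orders. How much bonding do those distances carry? The bonds being made show a bond order of 0.32 for O8-C9 at the transition state and a bond order of 0.36 for H8-O1. The bonds being broken show a bond order of 0.85 for C9-N7 and a bond order of 0.48 for O8-H8. C2-O1 is drawn as a single bond on both sides of the equation. What does the calculation make of it? The computed structure has a bond order of 1.35 for C2-O1.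

What do the new bonds look like once made? The computed structure has O8-C9 at 1.37 Å at the product end, next to an H8-O1 distance of 0.98 Å at the path's product end.

For the energies, the zero is the minimum on the reactant side, in gas-phase electronic energy; at the reactant end the molecules form one complex. The structures and energies are those of OrbMol v2 (a neural network potential). The potential aims to copy ωB97M-V/def2-TZVPD. Every electronic energy holds a correction from a small network trained on like steps at the potential's target DFT level. How high, then, is the barrier? The step faces an 8.8 kcal/mol barrier. And where does it finish? This step comes out with a reaction energy of -16.8 kcal/mol, between the two end minima, the products lying together as one complex. Only one starting arrangement and conformer of the partners was followed. The electronic energies contain no zero-point energy, while a hydrogen moves in this step. At the end of this path the pyridine has left the carbon; a shallow tetrahedral adduct on the way is not ruled out at the reference level.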